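`CC(=O)C1(C(C)=O)CC[C:8](=[O+:5][O-:7])[CH2:4]C1`

How does the hydrogen on C4 get across to O7 in this ring, and what does the move cost?

Start at the reactant end of the path, where each bond stands as drawn: `CC(=O)C1(C(C)=O)CC[C:8](=[O+:5][O-:7])[CH2:4]C1>>CC(=O)C1(C(C)=O)CC[C:8]([O:5][OH:7])=[CH:4]C1`. Keep the labels in view, as everything below uses them. The ring has six members, all carbon, and one of those carbons bears two acetyl groups. On the ring carbon opposite it, C8 carries a chain of two oxygens: O5 is double-bonded to C8 and formally positive, and O7 is bonded to O5 alone and formally negative. The neighbouring ring carbon C4 is a methylene group, and H4 is one of its two hydrogens.

The step drawn here, read from left to right, is a 1,4-shift of a hydrogen from the syn alkyl group of a carbonyl oxide to its end oxygen.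

Now read the two sides of the arrow against each other. On the right, C8 bears O5, O5 bears O7, and O7 bears the former H4, while C4 keeps one hydrogen. H4-C4 breaks and H4-O7 forms. C4-C8 rises to a double bond, and C8-O5 drops to a single bond. O5 and O7 carry no formal charge on the right-hand side. The two acetyl groups stand unchanged on both sides of the arrow.

Two conventions come in at this point. The setting, unless another is named: electronic energy, B3LYP-D3(BJ)/def2-SVP, the gas phase, with a barrier measured from the minimum at the reactant end of the path. By bond order is meant the Wiberg bond order in the IAO basis, by charge the IAO charge.

Where does the transition state lie? The transition state lies at 40% of the stretch of the path in which the bonds change. Now look at H4 and its two partners, C4 and O7: once 40% of the stretch of the path in which the bonds change lies behind, the electronic energy at B3LYP-D3(BJ)/def2-SVP in the gas phase has come to 14.3 kcal/mol above the minimum at the reactant end of the path; H4-O7 measures 1.40 Å (bond order 0.35), H4-C4 measures 1.33 Å (0.52).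

How high is the barrier? The step costs a 14.3 kcal/mol barrier above the minimum at the reactant end of the path, in electronic energy at B3LYP-D3(BJ)/def2-SVP in the gas phase. Beside it stands a 14.0 kcal/mol barrier above the minimum at the reactant end of the path, in electronic energy at ωB97M-V/def2-TZVP//B3LYP-D3(BJ)/def2-SVP in the gas phase.

How far have the forming and the breaking bond come at that point? The two forming and breaking bonds have made 41% of their change in bond order at the transition state, on average: by that measure (under 40% early, over 60% late) it is central; where it lies on the way, in per cent of the stretch, is another measure. The path has a single stage.

Turn once more to H4-O7 and H4-C4: once 96% of the stretch of the path in which the bonds change lies behind, the electronic energy at B3LYP-D3(BJ)/def2-SVP in the gas phase has come to 11.1 kcal/mol below the minimum at the reactant end of the path; H4-O7 measures 0.98 Å (bond order 0.80), H4-C4 measures 2.00 Å (0.05).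

The path goes on beyond the point at 96% of that stretch: the energy there is still 8.4 kcal/mol above the minimum at the product end of the path. The whole step comes to a -19.5 kcal/mol reaction energy between the minima at the two ends of the path, in electronic energy at B3LYP-D3(BJ)/def2-SVP in the gas phase.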